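`COC(=O)[CH-:9][N+:5](=O)[O-].Br[C:4](=[CH2:6])[CH:3]=[O:2]`

In one reactant, C9 carries a formal negative charge and one hydrogen, and two groups sit on it: the ester group and the nitro group, joined through N5. In the other reactant, C6 is the methylene end of a carbon-carbon double bond to C4. C4 bears the bromine and is joined to C3, the carbon of an aldehyde group whose oxygen is O2. The reaction as drawn is `COC(=O)[CH-:9][N+:5](=O)[O-].Br[C:4](=[CH2:6])[CH:3]=[O:2]>>COC(=O)[C@H:9]([N+:5](=O)[O-])[CH2:6]/[C:4](Br)=[CH:3]/[O-:2]`. The step drawn here, read from left to right, is a conjugate addition to an unsaturated carbonyl compound.

Comparing the two sides of the drawing, one bond forms, C9-C6, and it joins the two reactants through the methylene end. C6-C4 drops to a single bond, C4-C3 rises to a double bond, and C3-O2 drops to a single bond. The formal negative charge of C9 is drawn on O2 in the product, and the nitrogen keeps its positive charge. Nothing leaves: the bromine stays on C4, and C9 keeps its hydrogen. C9 then bears four different groups: the hydrogen, the ester group, the nitro group and the new methylene group. What the drawing leaves open is how the path runs between these two sides: where its saddle point lies, how high it stands, and what energy separates the two ends.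

To follow the path, energies and bond orders are needed. Unless something else is named, an energy here is an electronic energy at B3LYP-D3(BJ)/ma-def2-SVP (with p functions on hydrogen) in a conductor-like polarizable continuum model of dimethyl sulfoxide, and a barrier is counted from the complex of the two partners; the geometries were optimised in that medium too. Charges are IAO charges and bond orders are Wiberg bond orders in the IAO basis. The bond to follow is C9-C6. 2% into the stretch of the path in which the bonds change, the electronic energy at B3LYP-D3(BJ)/ma-def2-SVP (with p functions on hydrogen) in a conductor-like polarizable continuum model of dimethyl sulfoxide stands at 1.4 kcal/mol above the complex of the two partners; C9-C6 is 2.65 Å long (bond order 0.08). Where does the transition state lie? The transition state comes at 58% of the stretch of the path in which the bonds change. How far has the bond change come there? Judged by how far the bond change has come at the transition state, 45% (under 40% early, over 60% late), the transition state is central; the per cent of the stretch says where it lies on the way, which is another measure. At what point of the path does C9-C6 reach the middle of its change? C9-C6 is half changed at 61% of the stretch of the path in which the bonds change. The path runs in one stage. How high is the transition state above the complex of the two partners? The climb comes out as a barrier of 4.8 kcal/mol in electronic energy above the complex of the two partners at B3LYP-D3(BJ)/ma-def2-SVP (with p functions on hydrogen) in a conductor-like polarizable continuum model of dimethyl sulfoxide. A second treatment of the energy, on the same geometries, gives a barrier of 7.7 kcal/mol in electronic energy above the complex of the two partners at ωB97M-V/def2-TZVP//B3LYP-D3(BJ)/ma-def2-SVP (with p functions on hydrogen) in a conductor-like polarizable continuum model of dimethyl sulfoxide.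

Beyond the transition state, the atoms to look at are again C9 and C6. 97% into the stretch of the path in which the bonds change, the electronic energy at B3LYP-D3(BJ)/ma-def2-SVP (with p functions on hydrogen) in a conductor-like polarizable continuum model of dimethyl sulfoxide stands at 1.8 kcal/mol below the complex of the two partners; C9-C6 is 1.64 Å long (bond order 0.85). At 97% of that stretch the path is not yet at its end: the energy there lies 2.4 kcal/mol above the minimum at the product end of the path. The calculation finds a reaction energy in electronic energy between the minima at the two ends of the path at B3LYP-D3(BJ)/ma-def2-SVP (with p functions on hydrogen) in a conductor-like polarizable continuum model of dimethyl sulfoxide that comes to -4.2 kcal/mol.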